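In `CC(C)/[CH:4]=[S+:8]/[O-:9]` an isopropyl group sits on C4, which also bears one hydrogen and is joined by a double bond to S8. S8 in turn carries O9, and as drawn S8 has a formal positive charge and O9 a formal negative one. In `C[C:2](C(F)F)=[CH2:3]` the two alkene carbons carry different groups: C2 bears a methyl group and a difluoromethyl group, whereas C3 is a methylene end with two hydrogens. Both fluorine atoms sit on the carbon attached to C2, so neither is bonded to C2 itself.

The reaction as drawn is `CC(C)/[CH:4]=[S+:8]/[O-:9].C[C:2](C(F)F)=[CH2:3]>>CC(C)[C@H:4]1[S:8][O:9][CH2:3][C@:2]1(C)C(F)F`. Reading across the arrow, C4 becomes bonded to C2 and O9 becomes bonded to C3, so the three-atom unit of C4, S8 and O9 and the two-atom unit of C2 and C3 are joined at both ends. The product `CC(C)[C@H:4]1[S:8][O:9][CH2:3][C@:2]1(C)C(F)F` is a five-membered ring that runs from C4 through S8, O9, C3 and C2 and back to C4. Two new bonds therefore form, C4-C2 and O9-C3. C4-S8 drops to a single bond, and C2-C3 drops to a single bond. The formal charges are absent from the product as drawn. C2 ends with no hydrogen, holding the methyl group, the difluoromethyl group, C3 and C4, while C4 holds the isopropyl group, one hydrogen, S8 and C2. Both carbons are drawn as stereocentres. C3 ends as a methylene group between C2 and O9.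

At the saddle point the reacting atoms form a ring of five atoms, and the shape is endo. Endo and exo go by the alkene's methyl group here, and not by its difluoromethyl group. What the drawings leave open is the height of the barrier.

No structure was relaxed in a solvent: each number there rests on single points at the gas-phase geometries and is set against the gas phase; energies are electronic, at B3LYP-D3(BJ)/def2-SVP, the barrier counted from the complex of the two partners; 0.5 kcal/mol or less counts as about the same. For this saddle point the calculation finds a barrier of 18.4 kcal/mol in the gas phase. In acetonitrile the conductor-like model raises the barrier by 1.0 kcal/mol and SMD raises it by 0.2 kcal/mol: the second counts as about the same as in the gas phase. In toluene the conductor-like model raises the barrier by 0.5 kcal/mol and SMD raises it by 0.1 kcal/mol: both count as about the same as in the gas phase. Between the two solvents in the conductor-like model the barrier differs by 0.5 kcal/mol, which counts as about the same. By charge is meant the IAO charge. The labelled atoms are C2 and C3 of the alkene and C4, S8 and O9 of the other partner, and at them C4-C2 and O9-C3 form and C4-S8 and C2-C3 drop to single bonds. The labelled atoms bear 0.49 e less charge, whatever its sign, at the transition state than at the reactant end of the path. Of every 100 steps computed alike whose labelled atoms bear over 0.10 e less charge, signs aside, at the transition state, acetonitrile in the conductor-like model lowers the barrier in 31, leaves it about the same in 35 and raises it in 34: this step is one of the 34 with the higher barrier; in SMD acetonitrile leaves this step's barrier about the same. Oxidised sulfur needs a larger basis than def2-SVP. B3LYP-D3(BJ)/def2-SVP puts this step's gas-phase barrier too low: on the same geometries ωB97M-V/def2-TZVP gives 26.7 kcal/mol.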